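What the forecaster had to go on was a pair of drawings, the list of bonds that change, and the method and medium that the numbers would refer to. It had no geometry, no energy and no bond order of any kind. The starting material is `C#CNNO`, an open chain with a terminal alkyne at one end and a hydroxyl group at the other, joined through two nitrogens. With the reacting atoms labelled it reads `O[NH:9][NH:1][C:5]#[CH:7]`. The hydroxyl group sits on N9, N9 carries H9 and is bonded to N1, N1 is bonded to C5, and C5 is triply bonded to the terminal carbon C7. The material that comes out is `O/[N:9]=[NH+:1]/[C-:5]=[CH2:7]`. In it H9 has moved to the chain end: N9-H9 breaks and C7-H9 forms. As drawn, N9-N1 rises to a double bond, N1 takes a formal positive charge and C5 a formal negative one, and the triple bond between C5 and C7 is drawn as a double bond.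

The forecaster pictured the hydrogen passing from N9 to C7 within the same molecule, across the short chain that links them. It reasoned that the alkyne end would have to bend away from its straight line to accept the hydrogen. It also thought that the nitrogen, the hydrogen and the carbon would be forced into a sharply bent arrangement, and that the moving hydrogen would be kept at a distance from both partners. From these two costs the forecaster expected a demanding climb. On the charge-separated product, the forecaster judged it to be a poor resting place in the gas phase, and it concluded that the transition state should therefore be late. The forecaster expected the hydrogen to have already travelled toward the carbon, with the new bond to C7 fairly short, and it expected the old bond to N9 to be clearly stretched.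

Now to the optimised structures, starting with geometry. The hydrogen starts out with N9-H9 at 1.02 Å at the reactant end of the path and finishes with C7-H9 at 1.10 Å at the product end of the path. At the saddle point the new bond comes out as C7-H9 at 1.44 Å at the transition state. On this distance, the forecast of 1.42 Å for C7-H9 is 0.02 Å shorter than the calculated value and counts as a hit. The bond being given up is found as N9-H9 at 1.38 Å. The forecast of 1.28 Å for N9-H9 is 0.10 Å shorter than the calculated value and counts as a hit.

Lengths say where the hydrogen is; how much bonding each partner has is a separate question. A word on terms: by bond order is meant the Wiberg bond order in the IAO basis, by charge the IAO charge, at B3LYP-D3(BJ)/def2-SVP. The hydrogen at the saddle point has a C7-H9 bond order of 0.43 at the transition state and an N9-H9 bond order of 0.49. Measured against the end points, C7-H9 has covered 46% of the way to its product bond order, and N9-H9 has covered 47% of the way to its product bond order. The chain that carries the transfer shows a C5-C7 bond order of 2.17 and an N9-N1 bond order of 1.07. The moving hydrogen itself carries a charge of 0.27 e on H9 at the reactant end of the path and a charge of 0.15 e on H9 at the transition state. As to where on the path the saddle point lies, the blind forecast that the transition state would be late does not hold: the saddle point is central.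

That leaves the energies, and they need a convention: unless something else is named, an energy here is an electronic energy at ωB97M-V/def2-TZVP on geometries from B3LYP-D3(BJ)/def2-SVP in the gas phase, and a barrier is counted from the minimum at the reactant end of the path. Between starting material and product the calculation finds a 19.2 kcal/mol reaction energy in electronic energy between the minima at the two ends of the path at ωB97M-V/def2-TZVP//B3LYP-D3(BJ)/def2-SVP in the gas phase. For the climb itself, the geometry method alone returns a barrier of 51.0 kcal/mol in electronic energy above the minimum at the reactant end of the path at B3LYP-D3(BJ)/def2-SVP in the gas phase. A second functional on the same geometries yields a barrier of 60.5 kcal/mol in electronic energy above the minimum at the reactant end of the path at M06-2X/def2-TZVP//B3LYP-D3(BJ)/def2-SVP in the gas phase. The reference method of this account arrives at a barrier of 57.4 kcal/mol in electronic energy above the minimum at the reactant end of the path at ωB97M-V/def2-TZVP//B3LYP-D3(BJ)/def2-SVP in the gas phase. Set against that figure, the blind forecast of 48.0 kcal/mol for the barrier in electronic energy above the minimum at the reactant end of the path at ωB97M-V/def2-TZVP//B3LYP-D3(BJ)/def2-SVP in the gas phase lies 9.4 kcal/mol under the calculated value.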